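`O=[S:6]1(=O)[CH2:2][CH:4]=[CH:8][C:1](F)=[CH:10][CH2:5]1>>O=[S:6]=O.F/[C:1](=[CH:8]/[CH:4]=[CH2:2])[CH:10]=[CH2:5]`

`O=[S:6]1(=O)[CH2:2][CH:4]=[CH:8][C:1](c2ccc(Cl)cc2)=[CH:10][CH2:5]1>>O=[S:6]=O.Clc1ccc(/[C:1](=[CH:8]/[CH:4]=[CH2:2])[CH:10]=[CH2:5])cc1`

Taken from left to right as drawn, each of the two reactions is a cheletropic loss of sulfur dioxide from a 2,7-dihydrothiepine 1,1-dioxide to a hexa-1,3,5-triene whose middle double bond is cis along the chain.

The two reactions differ in one group, the substituent on C1: a fluorine atom in the fluoro member, a 4-chlorophenyl group in the 4-chlorophenyl member. The left-hand side of each reaction is a single molecule, a seven-membered ring of six carbons and one sulfur that carries two oxygens. In this ring S6 is bonded to the methylene carbons C2 and C5, and the double bonds are C4-C8 and C1-C10. The right-hand side of each reaction holds two molecules: sulfur dioxide, and an open chain that runs C2, C4, C8, C1, C10, C5. The bond changes are the same for both members. C2-S6 and C5-S6 break. C2-C4, C8-C1 and C10-C5 rise to double bonds, and C4-C8 and C1-C10 drop to single bonds. The changed group is bonded to C1 on each side. On the left-hand side C1 is a carbon of the double bond C1-C10; on the right-hand side it is a carbon of the double bond C8-C1, the middle one of the chain. The group therefore sits on an atom whose bonds change order. Relative to the bonds that break, C10 lies between C1 and C5, and C8 and C4 lie between C1 and C2. In the 4-chlorophenyl member a ring carbon of the group is bonded to C1, with the chlorine para to it.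

Only the level changes; the reaction energies stay electronic and in the gas phase; a difference of 1.0 kcal/mol or less is too close to call; above that, the lower reaction energy is the more negative or less positive one; either member's reaction energy is a difference between the separate, relaxed molecules of the two sides: right-hand side less left-hand side; the same structures, those optimised at B3LYP-D3(BJ)/def2-SVP, are used at both levels. The fluoro member has a reaction energy of 18.0 kcal/mol at M06-2X/def2-TZVP, the 4-chlorophenyl member one of 21.5 kcal/mol; the difference comes to 3.5 kcal/mol, and the lower value belongs to the fluoro member. For the reaction energy at ωB97M-V/def2-TZVP the calculation returns 18.2 kcal/mol for the fluoro member and 21.5 kcal/mol for the 4-chlorophenyl member; the fluoro member's reaction energy is the lower of the two, by 3.3 kcal/mol. The difference, the 4-chlorophenyl member's reaction energy less the fluoro member's, is itself a reaction energy: that of a formal exchange, the 4-chlorophenyl member's reaction run forwards and the fluoro member's run backwards. Putting ωB97M-V/def2-TZVP in place of M06-2X/def2-TZVP shifts the fluoro member's reaction energy by +0.2 kcal/mol and the 4-chlorophenyl member's by 0.0 kcal/mol; the difference between the two changes by 0.2 kcal/mol, from +3.5 kcal/mol to +3.3 kcal/mol. From 92 reactions of this class 128 pairs were formed and counted: this change of level shifts a reaction energy by 0.1 kcal/mol and the difference within a pair by 0.2 kcal/mol, median sizes; in eight pairs out of ten the difference changes by at most 0.4 kcal/mol; for the 71 pairs that can be ranked at M06-2X/def2-TZVP, the ranking at ωB97M-V/def2-TZVP is the same in 67, reversed in none and too close to call in 4; this pair is one of the pairs counted for the class. In the case of one more pair from this class, take the difference as it stands at M06-2X/def2-TZVP and use that value at ωB97M-V/def2-TZVP: eight pairs out of ten stay within 0.4 kcal/mol; the lower member stays the lower in 67 of 71 pairs that can be ranked; here the difference is no steadier than a single reaction energy, whose median shift is 0.1 kcal/mol against 0.2 kcal/mol; the counts compare one setting with the other and give no verdict on either level. For this pair the rule is off by 0.2 kcal/mol, a miss within the 0.4 kcal/mol that covers eight pairs in ten; at M06-2X/def2-TZVP as at ωB97M-V/def2-TZVP, the lower reaction energy belongs to the fluoro member.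

How often such an estimate holds was counted on some computed cases of the class; for further cases it may hold less often.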